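Begin with the two molecules as drawn. The dipole `Cl[C:6]#[N+:8][O-:1]` is a chain of three reacting atoms: C6 carries a chlorine, N8 bears the formal positive charge, and O1 bears the formal negative charge. The alkene `C[Si](C)(C)/[CH:5]=[CH:3]\C` has its two substituents on the same side of the double bond. C5 carries the trimethylsilyl group and C3 carries a methyl group.

What can these two do with each other? The ends of the dipole, C6 and O1, each bond to one alkene carbon, and a ring of five atoms closes. The alkene is unsymmetrical, so there are two ways to set it against the dipole. On the trimethylsilyl-bearing carbon at carbon path, C6-C5 forms and O1-C3 forms, giving `C[C@H:3]1[O:1][N:8]=[C:6](Cl)[C@H:5]1[Si](C)(C)C`. On the trimethylsilyl-bearing carbon at oxygen path, C6-C3 forms and O1-C5 forms, giving `C[C@@H:3]1[C:6](Cl)=[N:8][O:1][C@@H:5]1[Si](C)(C)C`. In either product the alkene bond is drawn single, and the bond between C6 and N8 is drawn double.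

Which orientation would one pick from the structures alone? The forecaster reasoned that the carbon end of the dipole is the electrophilic end and that its bond to the alkene would run ahead of the bond from oxygen. It reasoned that positive charge would then gather on an alkene carbon and, mistakenly, that silicon would stabilise it best with C6 attached at C3; that puts the charge on C5, α to silicon, whereas silicon best stabilises a positive charge β to it. The forecaster argued that the size of the trimethylsilyl group should point the same way, with the chlorine-bearing end of the dipole expected to be the tighter place for a large group. The forecaster expected that the path placing the silyl-bearing carbon at oxygen would have the lower barrier.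

An energy is now needed, and its convention comes with it: what follows is electronic energy at ωB97M-V/def2-TZVP on geometries from B3LYP-D3(BJ)/def2-SVP in the gas phase wherever nothing else is named, with each barrier counted from the separated molecules. On the question of the two barriers, the blind forecast that the trimethylsilyl-bearing carbon at oxygen path would have the lower barrier does not hold: the barrier in electronic energy above the separated molecules at ωB97M-V/def2-TZVP//B3LYP-D3(BJ)/def2-SVP in the gas phase on the trimethylsilyl-bearing carbon at carbon path, 7.1 kcal/mol, and that on the trimethylsilyl-bearing carbon at oxygen path, 7.3 kcal/mol, are about the same.

How wide is the gap between the paths? In the calculation, the barrier in electronic energy above the separated molecules at ωB97M-V/def2-TZVP//B3LYP-D3(BJ)/def2-SVP in the gas phase of the trimethylsilyl-bearing carbon at oxygen path and that of the trimethylsilyl-bearing carbon at carbon path lie 0.2 kcal/mol apart, which counts as about the same.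

What do the saddle points look like? In each, the reacting atoms form a ring of five atoms. The optimised structure has 2.36 Å for C6-C5 and 2.42 Å for O1-C3 at the transition state of the trimethylsilyl-bearing carbon at carbon path. For the other orientation the distances are 2.29 Å for C6-C3 and 2.50 Å for O1-C5 at the transition state of the trimethylsilyl-bearing carbon at oxygen path.

How far have the new bonds come at these distances? A word on the measure: bond orders are Wiberg bond orders in the IAO basis, at B3LYP-D3(BJ)/def2-SVP. With silicon's carbon at C6, C6-C5 stands at 22% of its change in bond order at the transition state of the trimethylsilyl-bearing carbon at carbon path, and O1-C3 stands at 19% of its change in bond order. With silicon's carbon at O1, C6-C3 stands at 24% of its change in bond order at the transition state of the trimethylsilyl-bearing carbon at oxygen path, and O1-C5 stands at 18% of its change in bond order. As for the position along the way, the transition state is early in both paths.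

Where do the two paths end in energy? For the products, the reaction energy in electronic energy between the separate, relaxed molecules of the two sides at ωB97M-V/def2-TZVP//B3LYP-D3(BJ)/def2-SVP in the gas phase on the trimethylsilyl-bearing carbon at carbon path, -63.3 kcal/mol, is lower than that on the trimethylsilyl-bearing carbon at oxygen path, -59.3 kcal/mol.

Do the barriers look different at the level of the geometries? There, the barrier in electronic energy above the separated molecules at B3LYP-D3(BJ)/def2-SVP in the gas phase on the trimethylsilyl-bearing carbon at carbon path, 1.0 kcal/mol, and that on the trimethylsilyl-bearing carbon at oxygen path, 1.2 kcal/mol, are about the same.

What remains is the verdict on the fork: the trimethylsilyl-bearing carbon at carbon path and the trimethylsilyl-bearing carbon at oxygen path lie too close to name a winner.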